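The reactant `Cc1[cH:6][cH:8][nH:2]c1` is a five-membered ring holding one nitrogen, N2, which bears a hydrogen. C8 is bonded to N2 on one side and to C6 on the other, and carries one hydrogen of its own. C6 carries H6 and has as its other ring neighbour the carbon that bears the methyl group.

What must happen to reach `CC1=[C-]CN[CH+]1`? The labelled reaction is `Cc1c[nH:2][cH:8][cH:6]1>>CC1=[C-:6][CH2:8][NH:2][CH+]1`. C6-H6 breaks and C8-H6 forms. C8 ends as a methylene carbon between N2 and C6, while C6 is left with no hydrogen and a formal negative charge; a formal positive charge is drawn on the ring carbon on the other side of N2. The three reacting atoms C6, C8 and H6 make a ring of three atoms at the transition state.

What would one expect from the structures alone? The forecaster reasoned that the shift would destroy the cyclic conjugation of the ring and leave a very high-energy carbene-like product. It reasoned that the nitrogen lone pair and the methyl group would soften this cost only in part. The forecaster expected the bridged three-centre arrangement to carry nearly all of that cost, so the barrier should be very high. The hydrogen was expected to slide along the ring edge, so that the two bonds to it would change together. The forecaster argued that the transition state should be late, since the product would lie high above the reactant. It pictured no intermediate, so the path should run in one stage.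

Two conventions are needed to follow the path. For the energies, what follows is electronic energy at B3LYP-D3(BJ)/def2-SVP in the gas phase wherever nothing else is named, with each barrier counted from the minimum at the reactant end of the path. For the bonding, the bond orders are of Wiberg's kind, in the IAO basis and the charges are IAO charges.

Where does H6 stand near the reactant end? At this level, 3% into the stretch of the path in which the bonds change, the energy at B3LYP-D3(BJ)/def2-SVP stands at 42.0 kcal/mol; C8-H6 is 1.76 Å long (bond order 0.05), C6-H6 is 1.13 Å long (0.89).

The thing to look at next is the place where H6 bridges the two carbons. There the calculation finds that 48% into that stretch the energy stands at 74.9 kcal/mol; C8-H6 is 1.29 Å long (bond order 0.45), C6-H6 is 1.34 Å long (0.45).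

Where does the transition state lie? At this level the transition state lies at 58% of the stretch of the path in which the bonds change. On its position, the blind forecast that the transition state would be late holds: the transition state is late.

Do the two bonds to H6 change in a sequence? According to the calculation, C6-H6 and C8-H6 are about equally far along at the transition state. On the sequence, the blind forecast that the two bonds would change together along the path is left without a verdict here. On the shape of the path, the forecast that the path would run in one stage holds: along the path the bonds change in one stage.

How high is the top? The calculation gives a barrier of 76.1 kcal/mol in electronic energy above the minimum at the reactant end of the path at B3LYP-D3(BJ)/def2-SVP in the gas phase, and beside it a barrier of 72.8 kcal/mol in electronic energy above the minimum at the reactant end of the path at ωB97M-V/def2-TZVP//B3LYP-D3(BJ)/def2-SVP in the gas phase. On the height, the blind forecast of 70.0 kcal/mol for the barrier in electronic energy above the minimum at the reactant end of the path at B3LYP-D3(BJ)/def2-SVP in the gas phase came out 6.1 kcal/mol too low.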